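`C1CC1[N+:7](=[CH2:9])[O-:5].O=C1OC[CH:3]=[CH:1]1>>O=C1OC[C@H:3]2[CH2:9][N:7](C3CC3)[O:5][C@@H:1]12`

`COC(=O)C[N+:7](=[CH2:9])[O-:5].O=C1OC[CH:3]=[CH:1]1>>COC(=O)C[N:7]1[CH2:9][C@@H:3]2COC(=O)[C@@H:1]2[O:5]1`

As drawn, from left to right, either reaction is a 1,3-dipolar cycloaddition of a nitrone to an alkene.

Both reactions share one alkene, a five-membered unsaturated lactone in which C1 stands next to the carbonyl carbon and C3 next to the ring methylene. Both also share the core of the nitrone: C9 is a methylene end doubly bonded to N7, which bears the formal positive charge, and O5, bonded to N7, bears the formal negative charge. In both, two bonds form, C9-C3 and O5-C1. The C9-N7 bond drops to a single bond, and so does C3-C1. No bond breaks. The atoms O5, N7, C9, C3 and C1 close a new five-membered ring, an isoxazolidine, which shares C3-C1 with the lactone.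

The one group that is changed stands on N7. In the cyclopropyl member it is a three-membered carbon ring joined through one ring carbon; in the (methoxycarbonyl)methyl member it is a methylene carrying a methyl ester, with the methylene bonded to N7. N7 forms neither new bond, but it is bonded directly to C9 and O5, the two dipole atoms that do. Each product is a neutral fused bicycle of lactone and isoxazolidine, with the group still on N7.

Which barrier is the lower is said only for gaps over 1.0 kcal/mol; for either member a barrier is the height above the separated molecules; the energies in both media rest on the geometries optimised in the gas phase; every barrier below is an electronic energy at B3LYP-D3(BJ)/def2-SVP.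

In the gas phase the calculation gives 5.5 kcal/mol for the cyclopropyl member and 3.4 kcal/mol for the (methoxycarbonyl)methyl member; the gap is 2.1 kcal/mol, and the lower barrier is the (methoxycarbonyl)methyl member's.

For the cyclopropyl member the barrier in a conductor-like polarizable continuum model of acetonitrile is 6.7 kcal/mol, for the (methoxycarbonyl)methyl member it is 8.0 kcal/mol; the gap is 1.3 kcal/mol, and the lower barrier is the cyclopropyl member's.

The change from the gas phase to the conductor-like model of acetonitrile moves the cyclopropyl member's barrier by +1.2 kcal/mol and the (methoxycarbonyl)methyl member's by +4.6 kcal/mol; taken as the (methoxycarbonyl)methyl member's barrier less the cyclopropyl member's, the gap is -2.1 kcal/mol in the gas phase and +1.3 kcal/mol in the conductor-like model of acetonitrile, a move of 3.4 kcal/mol.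

Over 348 counted pairs, made of 443 reactions of this class, the sizes of the moves have these medians: 3.1 kcal/mol for a barrier, 0.5 kcal/mol for a gap; for eight of ten gaps the move is 1.0 kcal/mol or less; of the 252 pairs with a called gap in the gas phase the order is the same in the conductor-like model of acetonitrile for 222, the other way round for 2 and too close to call for 28; this pair is among those counted.

Turning to a further pair of the class, the gap in the conductor-like model of acetonitrile is usually found within 1.0 kcal/mol of the gap in the gas phase; the barriers themselves move at least twice as far: 3.1 kcal/mol in the median against 0.5 kcal/mol; these numbers are on the change of medium alone, not on how true the continuum model is.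

The gap of this pair moves by 3.4 kcal/mol, which lies beyond the 1.0 kcal/mol that covers eight cases of ten; the order of the two turns round, from the (methoxycarbonyl)methyl member as the lower in the gas phase to the cyclopropyl member in the conductor-like model of acetonitrile.

How often such an estimate holds was counted on some computed cases of the class; for further cases it may hold less often.

Outside that comparison, on the same geometries, the more reliable ωB97M-V/def2-TZVP gives gas-phase barriers of 12.7 kcal/mol for the cyclopropyl member and 11.5 kcal/mol for the (methoxycarbonyl)methyl member.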